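`CCCOn1c[c:7](c2c1cccc2)[CH2:3][C:1]([NH:6][c:4]1ccccc1C(F)(F)F)=[O:2]`

The part that moves is the bond C1-N6, between the carbonyl carbon C1 and the amide nitrogen N6. N6 carries H6 and an aryl ring entered at C4, whose neighbouring ring carbon holds a trifluoromethyl group, while C1 reaches through the methylene C3 to C7 of an indole ring with a propoxy group on its ring nitrogen. Drawn in full, the molecule is `CCCOn1c[c:7](c2c1cccc2)[CH2:3][C:1]([NH:6][c:4]1ccccc1C(F)(F)F)=[O:2]`. The motion is a turn around the carbon-nitrogen bond in an N-aryl amide. At the start H6 stands on the side of O2, and at the end C4 does. The neural network potential OrbMol v2 provided structures and energies.

The forecaster read the start as the less favoured arrangement of a secondary amide, with the aryl ring on the same side as the methylene C3, and judged that the motion ran downhill toward the usual arrangement at the end. Relief of crowding between the aryl ring and the indolylmethyl group seemed to help, and H6 at the end appeared able to touch the face of the indole ring and lie near the fluorines, while the loss of an ortho contact to O2 was taken to hold the gain to a moderate one, a mistaken premise, since the aryl ring starts on the side away from O2 and has no such contact to lose. The forecaster traced the barrier to the breaking of the donation from the nitrogen lone pair into C1-O2. The aryl ring already competed for that pair and the electron-withdrawing trifluoromethyl group weakened its donation further, which placed the barrier below that of a simple alkyl amide. The gas phase offered no stabilisation of the polar start, and the raised energy of the start took off a little more. At the transition state the forecaster pictured the pair perpendicular to the carbonyl system, with N6 pyramidalised and C1-N6 stretched toward a single-bond value.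

The potential mimics ωB97M-V/def2-TZVPD. Along the computed path, the torsion angle O2-C1-N6-C4 is about 180° at the start, -109° in the transition state and about 0° at the end. The torsion O2-C1-N6-H6 reads 119° at the saddle, against about 10° at the start and about 180° at the end. At the transition state both groups on N6 lean away from O2, one on each face of the carbonyl plane. At the start C1-N6 is 1.38 Å, at the saddle point 1.45 Å, at the end 1.37 Å. For the axis at the transition state the guess was 1.43 Å, 0.02 Å too short. The angle sum at N6 reads about 340° in the transition structure, against 359° at the start and 360° at the end. At the transition state C1-O2 comes to 1.20 Å; it is 1.21 Å at the start and 1.21 Å at the end. C1-C3 goes from 1.52 Å through 1.53 Å at the saddle to 1.53 Å. The dihedral angle C7-C3-C1-O2 reads -162° at the transition state, against about -110° at the start and about -160° at the end. C3-C1 turns as well on the way. The group joined through N6-C4 turns as well.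

The zero is the starting minimum, in gas-phase electronic energy. The path from the start climbs over a 12.0 kcal/mol barrier. The barrier belongs to one initial conformer. The guess for the barrier, 14.5 kcal/mol, came out 2.5 kcal/mol too high. Counted from the start, the final form is 3.4 kcal/mol lower. For end minus start the forecast stood at -3.5 kcal/mol, 0.1 kcal/mol too low. The same summit gives a barrier of 15.4 kcal/mol for the way back. Just one of the two paths over the top was computed.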